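`COC(=O)c1cccc([C:6]#[N+:7][S-:9])c1.CO[CH:1]=[CH2:5]`

Bonds to make: C6-C1 and S9-C5, in `COC(=O)c1cccc([C:6]#[N+:7][S-:9])c1.CO[CH:1]=[CH2:5]>>COC(=O)c1cccc([C:6]2=[N:7][S:9][CH2:5][C@@H:1]2OC)c1`. No bond breaks outright; C6-N7 and C1-C5 stay in place and change order. The step drawn here, read from left to right, is a 1,3-dipolar cycloaddition of a nitrile sulfide to an alkene.

The nitrile sulfide `COC(=O)c1cccc([C:6]#[N+:7][S-:9])c1` is a benzene ring with two groups meta to each other: a methyl ester and the chain of C6, N7 and S9. As drawn, C6 is triply bonded to N7, N7 carries the formal positive charge, and S9 at the end of the chain carries the formal negative charge. The benzene ring is the one other substituent on C6, and S9 has N7 as its sole neighbour. The ester group has no reacting atom and is the same on both sides of the arrow.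

The alkene `[CH2:5]=[CH:1]OC` is methyl vinyl ether. C1 bears the methoxy group and one hydrogen, C5 is the methylene end with two hydrogens, and C1-C5 is the double bond.

C6-C1 forms between the carbon end of the chain and the methoxy-bearing alkene carbon. S9-C5 forms between the sulfur end of the chain and the methylene end. C6-N7 drops to a double bond, and C1-C5 drops to a single bond.

New in the product `COC(=O)c1cccc([C:6]2=[N:7][S:9][CH2:5][C@@H:1]2OC)c1` is a five-membered ring of sulfur, nitrogen and three carbons, with no formal charges left. C1 is now a stereocentre, bearing the methoxy group, one hydrogen and two ring bonds.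

Geometries from B3LYP-D3(BJ)/def2-SVP; on them electronic energies in the gas phase, barriers from the separated molecules. This step's barrier reads 7.8 kcal/mol at B3LYP-D3(BJ)/def2-SVP and 11.1 kcal/mol at B3LYP-D3(BJ)/def2-TZVP, a move by +3.3 kcal/mol. Among the 453 steps of its class computed alike the median move is +3.0 kcal/mol; between +2.2 kcal/mol and +4.1 kcal/mol lie eight of ten: this step lies inside that span. In eight of ten or more of these steps the class's median, added to the barrier at B3LYP-D3(BJ)/def2-SVP, gave the barrier at B3LYP-D3(BJ)/def2-TZVP to within 1.1 kcal/mol: on a next step of the class computed alike allow for that much. For this step too the sum came within the allowance: 10.8 kcal/mol, 0.3 kcal/mol from its barrier at B3LYP-D3(BJ)/def2-TZVP.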